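`CC(=O)c1ccc([C@@H:1]2[CH:6]=[CH:2][CH2:9][N:8]=[N:5]2)cc1`

Which bonds must break and which must form, beginning with C1-N5 and C9-N8, in the step `CC(=O)c1ccc([C@@H:1]2[CH:6]=[CH:2][CH2:9][N:8]=[N:5]2)cc1>>CC(=O)c1ccc(/[CH:1]=[CH:6]/[CH:2]=[CH2:9])cc1.[N:8]#[N:5]`?

As drawn, from left to right, this step is a retro-Diels-Alder loss of dinitrogen from a 3,6-dihydropyridazine to a diene.

The reactant `CC(=O)c1ccc([C@@H:1]2[CH:6]=[CH:2][CH2:9][N:8]=[N:5]2)cc1` holds a six-membered ring of four carbons and two nitrogens, joined in the sequence C1, C6, C2, C9, N8, N5 and back to C1. C1-N5 breaks and C9-N8 breaks: these two bonds hold the nitrogen pair to the carbon chain. No new bond joins atoms that were apart in the reactant; each remaining change is one of bond order. C1-C6 rises to a double bond, C2-C9 rises to a double bond, and C6-C2 drops to a single bond. N8-N5, drawn double in the reactant, rises to a triple bond, and this pair of atoms leaves as dinitrogen, `N#N`. The four carbons make up the open chain of the diene `[CH2:9]=[CH:2]/[CH:6]=[CH:1]/c1ccc(C(C)=O)cc1`, with C1 and C9 at its ends. C1 carries one hydrogen and a benzene ring with an acetyl group para to it, and in the reactant it is a stereocentre as drawn. C9 carries two hydrogens, and C6 and C2 carry one hydrogen each. In the diene, C1-C6 is drawn trans, with the benzene ring on C1 opposite C2 on C6.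

The structures are the gas-phase ones throughout, and a solvent model is laid on them in single-point calculations; as its zero a barrier has the reactant at its lowest located minimum; every barrier here is an electronic energy at B3LYP-D3(BJ)/def2-SVP.

The barrier of this step is 5.8 kcal/mol in the gas phase, 6.4 kcal/mol in a conductor-like polarizable continuum model of acetonitrile: a change of +0.6 kcal/mol.

Looking at all 345 counted steps of this class, a median shift of +1.9 kcal/mol is found, and a span of +0.8 kcal/mol to +2.3 kcal/mol for eight of ten; this step is one of the counted; it lies below that span.

With a further step of the class in view, to get the barrier in the conductor-like model of acetonitrile, add 1.9 kcal/mol to the one in the gas phase, the margin being 1.1 kcal/mol, the span's greatest distance from the median; the margin speaks of the shift alone and leaves open whether the continuum model is right; the margin of this class is larger than half of its median shift (1.1 kcal/mol against 1.9 kcal/mol): in eight of ten counted steps the barrier shifts the same way, by +0.8 kcal/mol at one end and +2.3 kcal/mol at the other.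

This step's barrier by the rule is 5.8 kcal/mol plus 1.9 kcal/mol, which is 7.7 kcal/mol; the barrier computed in the conductor-like model of acetonitrile is 6.4 kcal/mol; the two lie 1.3 kcal/mol apart, outside the margin; the barrier in the gas phase, left as it is, lies 0.6 kcal/mol from the value computed in the conductor-like model of acetonitrile: nearer than the rule's estimate.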